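`COC(=O)C[C:4](=[O:9])[CH2:3][Si:7](C)(C)C`

The silicon atom Si7 carries three methyl groups and is bonded to the methylene carbon C3. C3 is joined to the carbonyl carbon C4, and O9 is the carbonyl oxygen on C4. On its other side C4 bears a second methylene carbon, which leads on to the methyl ester group. The reaction as drawn is `COC(=O)C[C:4](=[O:9])[CH2:3][Si:7](C)(C)C>>COC(=O)C[C:4]([O:9][Si:7](C)(C)C)=[CH2:3]`. As drawn, from left to right, this step is a 1,3-shift of a silyl group from carbon to oxygen. Two bonds at silicon change in the drawing: Si7-O9 forms and Si7-C3 breaks. In the same drawing C3-C4 rises to a double bond and C4-O9 drops to a single bond.

The forecaster reasoned that silicon would expand its coordination readily and that the carbonyl oxygen would act as a good donor toward it. It expected O9 to build a partial bond to Si7 and leave silicon roughly five-coordinate. Si7-C3 should lengthen appreciably only once that contact was established. The forecaster pictured the charge developing on C3 flowing into the new carbon-carbon double bond. The forecaster concluded that Si7-O9 would change earlier than Si7-C3. It concluded that so staggered a sequence would make the path run in two stages. The forecaster reasoned that the unusual geometry at silicon would be the main cost of the barrier. The forecaster judged that the transition state would be central.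

The level is B3LYP-D3(BJ)/def2-SVP in the gas phase and the energies are given in electronic energy, unless something else is named; a barrier is counted from the minimum at the reactant end of the path. Bond orders are Wiberg bond orders in the IAO basis and charges are IAO charges. Si7-O9 and Si7-C3 are the two distances to watch on the way up. At 24% of the stretch of the path in which the bonds change the electronic energy at B3LYP-D3(BJ)/def2-SVP in the gas phase is 26.1 kcal/mol above the minimum at the reactant end of the path, with Si7-O9 at 2.25 Å (bond order 0.16), Si7-C3 at 2.06 Å (0.67). Where does the transition state lie? The transition state lies at 51% of the stretch of the path in which the bonds change. For the height of this saddle point the calculation has a barrier in electronic energy above the minimum at the reactant end of the path at ωB97M-V/def2-TZVP//B3LYP-D3(BJ)/def2-SVP in the gas phase that comes to 32.2 kcal/mol. Beside it stands a barrier in electronic energy above the minimum at the reactant end of the path at B3LYP-D3(BJ)/def2-SVP in the gas phase that comes to 36.0 kcal/mol. The blind forecast of 31.0 kcal/mol for the barrier in electronic energy above the minimum at the reactant end of the path at B3LYP-D3(BJ)/def2-SVP in the gas phase came out 5.0 kcal/mol too low.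

In what sequence do the two bonds at silicon change? The blind forecast that Si7-O9 would change before Si7-C3 along the path has the numbers leaning against it: they put Si7-C3 ahead, though not by enough on every measure for a firm call. Si7-O9 is half changed at 52% of the stretch of the path in which the bonds change. Si7-C3 is half changed at 46% of that stretch. As for the shape of the path, the blind forecast that the path would run in two stages does not hold: along the path the bonds change in one stage. The blind forecast that the transition state would be central holds: judged by how far the bond changes have come at the transition state, 53% on average (under 40% early, over 60% late), the transition state is central; the per cent of the stretch says where it lies on the way, which is another measure.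

Past the saddle point the eye stays on Si7-O9 and Si7-C3: at 74% of the stretch of the path in which the bonds change the electronic energy at B3LYP-D3(BJ)/def2-SVP in the gas phase is 28.3 kcal/mol above the minimum at the reactant end of the path, with Si7-O9 at 1.87 Å (bond order 0.56), Si7-C3 at 2.55 Å (0.11). The point at 74% of that stretch is not the path's end: its energy stands 36.5 kcal/mol above the minimum at the product end of the path. The two ends differ by a -8.2 kcal/mol reaction energy in electronic energy between the minima at the two ends of the path at B3LYP-D3(BJ)/def2-SVP in the gas phase.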